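A carbonyl group, a diazo group and a stereocentre bearing a furan ring stand on the reacting atoms of `C[C@@H:4](c1ccoc1)[C:6](=O)[CH:3]=[N+:5]=[N-:7]>>C[C@@H:4](c1ccoc1)[CH:3]=[C:6]=O.[N:5]#[N:7]`. C6 is the carbonyl carbon: it carries the oxygen and is bonded to C3 and C4. C3 is the diazo carbon, with one hydrogen, and it is bonded to N5, which bears the formal positive charge, while the terminal N7 bears the formal negative charge. C4 carries a methyl group, a hydrogen and the furan ring, a five-membered ring with one oxygen, joined to C4 through a ring carbon that has no bond to that oxygen. The carbon chain of the reactant therefore runs C4, C6, C3, with the carbonyl carbon in the middle. Across the arrow the sequence of these atoms is C4, C3, C6, and the carbonyl carbon stands at the end of the chain, bonded to its oxygen and to C3 alone. That change of connectivity is a shift of C4, with its three substituents, from C6 to C3: C4-C6 breaks and C4-C3 forms. The two nitrogen atoms depart as dinitrogen, so C3-N5 breaks as well, and N5-N7, drawn as a double bond in the reactant, is a triple bond in the free molecule. C3 ends up with C4, its hydrogen and C6 as neighbours, and C6-C3 rises to a double bond. The product is a ketene with two cumulated double bonds, C3 to C6 and C6 to oxygen, and neither product carries a formal charge. C4 keeps its methyl group, hydrogen and furan ring, and no bond of the furan ring changes. All these changes belong to one step, with one saddle point between the diazo ketone and the products.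

Each number in a solvent rests on single points at the gas-phase geometries, in electronic energy at B3LYP-D3(BJ)/def2-SVP, and is set against the gas phase; the barrier is counted from the minimum at the reactant end of the path; up to 0.5 kcal/mol counts as about the same. The calculation gives a barrier of 42.0 kcal/mol in the gas phase. In the conductor-like model acetonitrile leaves the barrier unchanged to the tenth of a kcal/mol and toluene lowers it by 0.1 kcal/mol: both count as about the same as in the gas phase. In SMD acetonitrile raises the barrier by 0.5 kcal/mol and toluene raises it by 0.8 kcal/mol: the first counts as about the same as in the gas phase. The two continuum models part most for toluene: SMD gives a barrier 0.9 kcal/mol higher than the conductor-like model. The charges are IAO charges. The labelled atoms are C3, C4 and C6 of the carbon chain and N5 and N7 of the diazo group: C4-C3 forms, C4-C6 and C3-N5 break, C6-C3 rises to a double bond, and N5-N7 becomes the triple bond of dinitrogen. The labelled atoms bear 0.35 e less charge, whatever its sign, at the transition state than at the reactant end of the path. In every 100 steps computed alike whose labelled atoms bear over 0.10 e less charge, signs aside, at the transition state, acetonitrile in the conductor-like model lowers the barrier in 31, raises it in 32 and leaves it about the same in 37: this step belongs to the 37 with about the same barrier; in SMD acetonitrile leaves this step's barrier about the same. On the same geometries the more reliable ωB97M-V/def2-TZVP gives this step a gas-phase barrier of 34.1 kcal/mol.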